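`Fc1cccc(/[CH:4]=[CH:3]\[CH2:7][O:5][C:1]#[N:9])c1>>Fc1cccc([C@@H:4]([N:9]=[C:1]=[O:5])[CH:3]=[CH2:7])c1`

`CC(C)O/[CH:4]=[CH:3]\[CH2:7][O:5][C:1]#[N:9]>>CC(C)O[C@@H:4]([CH:3]=[CH2:7])[N:9]=[C:1]=[O:5]`

One class holds both reactions shown: taken from left to right as drawn, either one is a [3,3]-sigmatropic rearrangement of an allylic cyanate or thiocyanate to an isocyanate or isothiocyanate.

Same in both members: one molecule on the left-hand side, one on the right-hand side, and the same labelled chain, C4, C3, C7, O5, C1, N9. On the left of each stands an allylic cyanate: C4 is double-bonded to C3, C3 is joined to the methylene carbon C7, C7 carries O5, and O5 carries the cyano group made of C1 and N9. On the right stands an isocyanate: N9 sits on C4, the row N9, C1, O5 has two double bonds, and C3 and C7 form a terminal vinyl group on C4. New on the right is N9-C4; gone is O5-C7. Along the chain, C3-C4 drops to a single bond, C7-C3 rises to a double bond, C1-O5 rises to a double bond, and N9-C1 drops to a double bond. The changed group is the one on C4. The 3-fluorophenyl member has a fluorinated ring bound there through a ring carbon; the isopropoxy member has an isopropyl group bound there through an ether oxygen. On each side that group stands directly on C4, an atom whose bonds change: on the left a carbon of the double bond, on the right a saturated carbon that also carries N9.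

Only the level changes; the reaction energies stay electronic and in the gas phase; reactants and products keep the structures optimised at B3LYP-D3(BJ)/def2-SVP, at whichever level their energy is computed; one definition serves both members: right-hand side less left-hand side, taken between the reactant and the product, each at its lowest located minimum; lower means more negative or less positive, and a lower member is named only where the two differ by more than 1.0 kcal/mol.

At B3LYP/def2-SVP the 3-fluorophenyl member shows a reaction energy of -27.1 kcal/mol, the isopropoxy member one of -25.0 kcal/mol; the two differ by 2.1 kcal/mol, with the 3-fluorophenyl member the lower.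

For the reaction energy at B3LYP-D3(BJ)/def2-SVP the calculation returns -27.9 kcal/mol for the 3-fluorophenyl member and -25.0 kcal/mol for the isopropoxy member, so that the 3-fluorophenyl member lies 2.9 kcal/mol lower.

Run the isopropoxy member's reaction forwards and the 3-fluorophenyl member's backwards, on paper: the energy of that exchange is the isopropoxy member's reaction energy less the 3-fluorophenyl member's.

The step from B3LYP/def2-SVP to B3LYP-D3(BJ)/def2-SVP changes the reaction energy of the 3-fluorophenyl member by -0.8 kcal/mol and that of the isopropoxy member by 0.0 kcal/mol; that takes the difference from +2.1 kcal/mol to +2.9 kcal/mol: a change of 0.8 kcal/mol.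

For 206 pairs from 148 reactions of the class, signs aside, the median is 1.0 kcal/mol for a reaction energy's shift and 0.7 kcal/mol for a difference's change, and 1.4 kcal/mol bounds the change in eight pairs out of ten; a lower member can be named at B3LYP/def2-SVP in 144 pairs: at B3LYP-D3(BJ)/def2-SVP the same member is lower in 125, the other in none, and the call is too close in 19; this pair was itself counted.

On a further pair from this class, the difference at B3LYP-D3(BJ)/def2-SVP can be put equal to the one at B3LYP/def2-SVP, a rule that is off by 1.4 kcal/mol or less eight times out of ten; of the 144 ranked pairs the ranking survives in 125; one reaction energy alone shifts by 1.0 kcal/mol in the median, more than the 0.7 kcal/mol of a difference but short of double; the accuracy of either level is not what these counts test.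

Held against that rule, this pair's difference changes by 0.8 kcal/mol, within the rule's 1.4 kcal/mol; the ranking is the same both times: the 3-fluorophenyl member lies lower at B3LYP/def2-SVP and at B3LYP-D3(BJ)/def2-SVP.

How often such an estimate holds was counted on some computed cases of the class; for further cases it may hold less often.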